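In `CC(=O)OC[C:6]1=[CH:3][C@H:1](C)[S:9](=O)(=O)[CH2:8]1>>CC(=O)OC[C:6](/[CH:3]=[CH:1]\C)=[CH2:8].O=[S:9]=O`, the bonds that have to go are C1-S9 and C8-S9: two bonds break and none forms. The remaining changes lie along the carbon chain: C1-C3 rises to a double bond, C6-C8 rises to a double bond, and C3-C6 drops to a single bond. The reactant `CC(=O)OC[C:6]1=[CH:3][C@H:1](C)[S:9](=O)(=O)[CH2:8]1` is a five-membered ring of one sulfur and four carbons. C1 carries the methyl group, and C6 carries the side chain with the ester group. S9 leaves with its two oxygens as `O=S=O`, and C1, C3, C6 and C8 stay behind in the open chain of `C=C(/C=C\C)COC(C)=O`. The step drawn here, read from left to right, is a cheletropic loss of sulfur dioxide from a 3-sulfolene to a diene.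

One saddle point connects these structures, and its height can be quoted as several numbers, all correct, each tied to the way it was obtained. How high does the saddle point stand above the reactant? What becomes of that figure when the geometries stay as they are and only the level of the energy changes? And where, in energy, does the step end?

Any answer needs a convention: energies are given in electronic energy at ωB97M-V/def2-TZVP//B3LYP-D3(BJ)/def2-SVP in the gas phase, unless something else is named, and a barrier is counted from the reactant at its lowest located minimum. For this saddle point, the calculation finds a barrier in electronic energy above the reactant at its lowest located minimum at ωB97M-V/def2-TZVP//B3LYP-D3(BJ)/def2-SVP in the gas phase that comes to 36.2 kcal/mol.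

That figure is one of five obtained on identical structures. With the saddle point and the minima on both sides kept as optimised at B3LYP-D3(BJ)/def2-SVP, the barrier in electronic energy above the reactant at its lowest located minimum in the gas phase comes to 20.2 kcal/mol at B3LYP-D3(BJ)/def2-SVP, 28.5 kcal/mol at PBE0-D3(BJ)/def2-SVP, 35.7 kcal/mol at PBE0-D3(BJ)/def2-TZVP, 30.1 kcal/mol at ωB97X-D/def2-SVP and 36.2 kcal/mol at ωB97M-V/def2-TZVP. Each of the next three comparisons starts from the level on which the geometries were optimised. In the first, in electronic energy in the gas phase, the change from B3LYP-D3(BJ)/def2-SVP to PBE0-D3(BJ)/def2-SVP//B3LYP-D3(BJ)/def2-SVP raises the barrier, counted from the reactant at its lowest located minimum, by 8.3 kcal/mol. The second runs the same way: in electronic energy in the gas phase, the change from B3LYP-D3(BJ)/def2-SVP to PBE0-D3(BJ)/def2-TZVP//B3LYP-D3(BJ)/def2-SVP raises the barrier, counted from the reactant at its lowest located minimum, by 15.4 kcal/mol. In the third, in electronic energy in the gas phase, the change from B3LYP-D3(BJ)/def2-SVP to ωB97X-D/def2-SVP//B3LYP-D3(BJ)/def2-SVP raises the barrier, counted from the reactant at its lowest located minimum, by 9.8 kcal/mol.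

Where does the step lead? Two figures are at hand. The path has a reaction energy of 0.8 kcal/mol in electronic energy between the minima at the two ends of the path at B3LYP-D3(BJ)/def2-SVP in the gas phase. The same path has a reaction energy of 14.2 kcal/mol in electronic energy between the minima at the two ends of the path at ωB97M-V/def2-TZVP//B3LYP-D3(BJ)/def2-SVP in the gas phase.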